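Shown the reaction `C[C:5](C)=[CH2:1].C/[CH:9]=[N:6]/[C:7]#N>>C[C:9]#[N:6].C[C:5](C)([C:7]#N)[CH3:1]`, the forecaster thought of a single cyclic group transfer. Partner A is `C/[CH:9]=[N:6]/[C:7]#N`, which bears H9, N6, C7 and C9, and partner B is `[CH2:1]=[C:5](C)C`, which bears C1 and C5. The drawn structures fix the bookkeeping of the step. The cyano group stands on N6 of partner A and the hydrogen H9 on C9, which also bears a methyl group. Two methyl groups stand on C5, and C1 is the methylene end of partner B. C1-H9 and C5-C7 form, while H9-C9 and C7-N6 break. C5-C1 drops to a single bond, and C9-N6, drawn double in partner A, is drawn triple in the nitrile on the right.

The forecaster reasoned that the cyano group would draw electron density from N6 and, mistakenly, that this would leave the hydrogen on C9 hydride-like, when such a pull makes that hydrogen more proton-like. It expected positive character to develop readily at C5 once C1 came under attack. The hydrogen should move first and furthest toward C1, and the cyano carbon C7 should follow to C5 as its bond to N6 loosened. The forecaster judged that the methyl groups on C5 would stabilise the transition state. It reasoned that a concerted transfer breaking a strong bond to a cyano group would still be costly, and it weighed the two effects to guess a figure for the barrier. The forecaster expected the hydrogen to sit near the midpoint between C9 and C1. C1-H9 should be slightly longer than H9-C9. The forecaster guessed a length for each of the two. With the cyano transfer trailing the hydrogen, the forecaster concluded that the transition state would be central.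

The calculation takes over from here, and what follows is electronic energy at ωB97M-V/def2-TZVP on geometries from B3LYP-D3(BJ)/def2-SVP in the gas phase wherever nothing else is named, with each barrier counted from the separated molecules. The frontier orbitals of the separate molecules come up for inspection ahead of any energy. Partner B offers the HOMO of partner B at -6.7 eV at B3LYP-D3(BJ)/def2-SVP, and partner A offers the LUMO of partner A at -2.1 eV at B3LYP-D3(BJ)/def2-SVP. On the opposite pairing, partner A has the HOMO of partner A at -7.8 eV at B3LYP-D3(BJ)/def2-SVP, and partner B has the LUMO of partner B at 0.5 eV at B3LYP-D3(BJ)/def2-SVP. The gap from the HOMO of partner B to the LUMO of partner A at B3LYP-D3(BJ)/def2-SVP, 4.6 eV, is smaller than the gap from the HOMO of partner A to the LUMO of partner B at B3LYP-D3(BJ)/def2-SVP, 8.3 eV. Across the whole step, the two sides differ by a reaction energy of -28.5 kcal/mol in electronic energy between the separate, relaxed molecules of the two sides at ωB97M-V/def2-TZVP//B3LYP-D3(BJ)/def2-SVP in the gas phase. The climb to the saddle point comes out as a barrier of 62.8 kcal/mol in electronic energy above the separated molecules at ωB97M-V/def2-TZVP//B3LYP-D3(BJ)/def2-SVP in the gas phase. The blind forecast of 32.0 kcal/mol for the barrier in electronic energy above the separated molecules at ωB97M-V/def2-TZVP//B3LYP-D3(BJ)/def2-SVP in the gas phase came out 30.8 kcal/mol too low.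

At the transition state the reacting atoms form a ring of six atoms, running from C1 through H9, C9, N6 and C7 to C5. The hydrogen's new bond is the place to begin. The end of the path has C1-H9 measuring 1.10 Å at the product end of the path, and the optimised saddle point has C1-H9 measuring 1.37 Å at the transition state. The forecast of 1.40 Å for C1-H9 came out 0.03 Å too long, which counts as a hit. The bond that the hydrogen leaves opens with H9-C9 measuring 1.10 Å at the reactant end of the path and arrives at H9-C9 measuring 1.31 Å at the transition state. The forecast of 1.33 Å for H9-C9 came out 0.02 Å too long, which counts as a hit.

The cyano carbon is the other moving centre. Its new bond to C5 shows C5-C7 measuring 1.48 Å at the product end of the path and C5-C7 measuring 1.73 Å at the transition state. Its old bond to N6 shows C7-N6 measuring 1.33 Å at the reactant end of the path and C7-N6 measuring 1.53 Å at the transition state.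

The saddle point carries a single imaginary frequency of 1030i cm-1. The stretching in that mode divides among the bonds of the ring. In the hydrogen's two bonds, C1-H9 makes up 54% of the stretching of the four forming and breaking bonds in the imaginary mode, and H9-C9 makes up 42% of the stretching of the four forming and breaking bonds in the imaginary mode. At the cyano carbon, C5-C7 makes up 2% of the stretching of the four forming and breaking bonds in the imaginary mode, and C7-N6 makes up 1% of the stretching of the four forming and breaking bonds in the imaginary mode.

Bond orders and charges give a second view of the same structure. Charges are IAO charges and bond orders are Wiberg bond orders in the IAO basis, at B3LYP-D3(BJ)/def2-SVP. The hydrogen's two bonds show C1-H9 with a bond order of 0.45 at the transition state and H9-C9 with a bond order of 0.49. The cyano carbon's two bonds show C5-C7 with a bond order of 0.66 and C7-N6 with a bond order of 0.85. The two remaining bonds of the ring show C9-N6 with a bond order of 2.10 and C5-C1 with a bond order of 1.21. For the cyano carbon the path opens with a charge of 0.21 e on C7 at the reactant end of the path and arrives at a charge of 0.13 e on C7 at the transition state. For the nitrogen the path opens with a charge of -0.26 e on N6 at the reactant end of the path and arrives at a charge of -0.18 e on N6 at the transition state.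

Expressed as progress, C1-H9 stands at 47% of its change in bond order, and H9-C9 stands at 47% of its change in bond order. At the transition state, C1-H9 and H9-C9 are about equally far along. For the cyano carbon, C5-C7 stands at 66% of its change in bond order at the transition state, and C7-N6 stands at 31% of its change in bond order. The guess that the hydrogen would lead and C7 follow to C5 does not hold, as C5-C7 is further along than C1-H9. C5-C7 is further along than C7-N6 at the transition state, and along the path C5-C7 changes before C7-N6. Along the path the bonds change in one stage, and on average the four forming and breaking bonds stand at 48% of their change in bond order at the transition state. On the look of the saddle point as a whole, the blind forecast that the transition state would be central holds: the saddle point is central.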